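The groups on and next to the reacting atoms can be read off the reaction as drawn, `CC(C)(c1ncco1)[C:7]#[CH:8].C[S:6][OH:4]>>CC(C)(c1ncco1)[C:7](=[CH2:8])[S@:6](C)=[O:4]`.

As drawn, from left to right, this step is a syn addition of a sulfenic acid to an alkyne over five centres, giving the vinyl sulfoxide.

The alkyne `[CH:8]#[C:7]C(C)(C)c1ncco1` is terminal: C8 carries its own hydrogen, and C7 is bonded to a quaternary carbon. That quaternary carbon bears two methyl groups and a five-membered ring with one nitrogen and one oxygen, joined through the ring carbon that stands between those two heteroatoms. The partner `C[S:6][OH:4]` has a methyl group and O4 on its sulfur, S6, and O4 carries the hydrogen H4. Two bonds form and one breaks: C8-H4 and C7-S6 are the new bonds, and O4-H4 breaks. In the product `[CH2:8]=[C:7]([S@:6](C)=[O:4])C(C)(C)c1ncco1`, C8 is a methylene end holding the former H4, C7 bears S6 and the quaternary carbon, and C8-C7 is drawn as a double bond, where the alkyne has a triple bond. S6 bears the methyl group, C7 and a double bond to O4, and it is drawn with a defined configuration.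

B3LYP-D3(BJ)/def2-SVP, gas phase, for energies, geometries and harmonic frequencies alike; in this class two molecules meet at the saddle point, and both barriers count from the separated molecules. The energy that vibrations keep at absolute zero, the zero-point energy, differs between starting point and saddle point: that difference is added to the electronic barrier. This step shows 4.2 kcal/mol as electronic barrier and 3.0 kcal/mol with zero-point energy, hence a correction of -1.2 kcal/mol. Over 338 counted steps of the class: a median correction of -1.3 kcal/mol, -1.6 kcal/mol to -0.7 kcal/mol for four in five; this step's correction lies inside that range. On a further step of the class take 1.3 kcal/mol off the electronic barrier and keep a margin of 0.6 kcal/mol: that held in at least four of five counted steps. What the median correction gives here, 2.9 kcal/mol, misses the computed 3.0 kcal/mol by 0.1 kcal/mol: inside the margin.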